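`C[C:8]([CH:4]=[CH2:2])=[CH2:9].CN(C)C(=O)[CH:7]=[CH2:1]`

Six reacting atoms make up the ring at the transition state: C2, C4, C8 and C9 from the diene, C1 and C7 from the alkene that carries the dimethylamide group. The shape is endo in both members, with the amide carbonyl group s-cis to the C1-C7 double bond. For the methyl member the whole reaction is `C[C:8]([CH:4]=[CH2:2])=[CH2:9].CN(C)C(=O)[CH:7]=[CH2:1]>>CN(C)C(=O)[C@H:7]1[CH2:9][C:8](C)=[CH:4][CH2:2][CH2:1]1`. Going round that ring, two bonds form, C2-C1 and C9-C7. C4-C8 rises to a double bond, while C2-C4, C8-C9 and C1-C7 each drop to a single bond.

One thing is changed. The diene `[CH2:2]=[CH:4][C:8](=[CH2:9])C` has a methyl group on C8, the diene `[CH2:2]=[CH:4][C:8](=[CH2:9])C#N` has a cyano group there, and the partner `[CH2:1]=[CH:7]C(=O)N(C)C` stays as it is. C8 is a ring atom itself. It forms neither new bond, both of its ring bonds change order, and it stands right next to C9, one end of C9-C7. What does swapping methyl for cyano do to the barrier? Does C9-C7, beside the group, look different at the transition state? What about C2-C1, at the other end of the diene? And how evenly do the two new bonds grow?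

A word on the energies: energies are given in electronic energy at ωB97M-V/def2-TZVP//B3LYP-D3(BJ)/def2-SVP in the gas phase, unless something else is named, and a barrier is counted from the separated molecules. Going from the methyl member to the cyano member lowers the barrier in electronic energy above the separated molecules at ωB97M-V/def2-TZVP//B3LYP-D3(BJ)/def2-SVP in the gas phase by 1.9 kcal/mol, from 16.6 kcal/mol to 14.7 kcal/mol.

Each member has its own transition state to look at. The new bond beside the group is C9-C7. In the calculation, C9-C7 at the transition state of the methyl member, 2.44 Å, is longer than that bond at the transition state of the cyano member, 2.36 Å. Then to the other end of the diene, where C2-C1 closes. C2-C1 at the transition state of the methyl member, 2.08 Å, is shorter than that bond at the transition state of the cyano member, 2.19 Å. Set the two new bonds against each other inside each structure: C9-C7 at the transition state of the methyl member, 2.44 Å, is longer than C2-C1, 2.08 Å, and C9-C7 at the transition state of the cyano member, 2.36 Å, is longer than C2-C1, 2.19 Å.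

Lengths are one measure and bond orders another, and bond orders are Wiberg bond orders in the IAO basis, at B3LYP-D3(BJ)/def2-SVP. How far have the two forming bonds come by the transition state? The mean share of their change in bond order that the two forming bonds have made at the transition state of the methyl member, 37%, and that at the transition state of the cyano member, 34%, are about the same. As for the place on the path, the transition state is early in both members. For the methyl member taken alone, at the transition state of the methyl member, C2-C1 is further along than C9-C7. How evenly do the bonds change? The synchronicity at the transition state of the cyano member, 0.88, is larger than that at the transition state of the methyl member, 0.76.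

Where does the step end? Both products are six-membered rings with a double bond at C4-C8, the group on C8 and the dimethylamide group on C7. The reaction energy in electronic energy between the separate, relaxed molecules of the two sides at ωB97M-V/def2-TZVP//B3LYP-D3(BJ)/def2-SVP in the gas phase for the cyano member, -49.2 kcal/mol, is lower than that for the methyl member, -47.9 kcal/mol. For a second reading of the two barriers, the barrier in electronic energy above the separated molecules at B3LYP-D3(BJ)/def2-SVP in the gas phase for the methyl member, 9.3 kcal/mol, is higher than that for the cyano member, 7.6 kcal/mol.

Does the C9-C7 distance at the transition state go along with the barrier in this pair?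

In this pair the lower barrier in electronic energy above the separated molecules at ωB97M-V/def2-TZVP//B3LYP-D3(BJ)/def2-SVP in the gas phase goes with the shorter C9-C7 distance at the transition state.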